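The forecaster saw the structures, the bonds that change, the level, the medium and the question asked, and it saw no number of the calculation. The step as drawn: `Brc1ccc(CNCC2(CC2)S(C)(=O)=O)c2c1ccc[n:6]2.[CH3:4][Cl:3]>>c1c[n+:6](c2c(ccc(c2c1)Br)CNCC1(CC1)S(=O)(C)=O)[CH3:4].[Cl-:3]`.

The drawing shows a substitution of halide by a pyridine-type ring nitrogen.

The substrate has the ring nitrogen N6 in a fused bicycle, a bromine on the carbocyclic ring, and a side chain with a secondary amine and a methyl sulfone on a three-membered ring. N6-C4 forms and C4-Cl3 breaks, so the neutral pair on the left gives a ring cation and chloride on the right.

The forecaster pictured the lone pair on N6 attacking C4 from behind. It reasoned that the developing charges would have almost only their mutual attraction to stabilise them. It expected a late transition state for that reason. The forecaster judged the ring nitrogen to be only a moderate nucleophile. It thought the large bicyclic system would help to disperse positive charge. The arm near N6 should add some cost. The forecaster assumed the same flexible arm could offer the departing chloride some internal stabilisation. The remote bromine should weaken the nucleophile slightly. The forecaster concluded that the barrier should sit a little below that of the simplest amines. It expected the bond to chloride to be substantially stretched. It expected the N6-C4 distance to stay clearly longer than in the product.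

Now the calculation.

Both geometries and energies come from the neural network potential OrbMol v2.

For everything below, the measure is gas-phase electronic energy, from the separate molecules, except where stated.

For this step the calculation arrives at a barrier that comes to 32.0 kcal/mol. The path was followed from a single starting conformer.

The blind forecast of 28.0 kcal/mol for the barrier ended up 4.0 kcal/mol too low.

Turning to geometry, the transition state has an angle N6-C4-Cl3 of 172° in the transition state.

GFN2-xTB gave the Wiberg bond orders and the charges.

The two changing bonds there have a bond order of 0.43 for N6-C4 at the saddle point and a bond order of 0.47 for C4-Cl3.

For the bond that breaks, the reactant has C4-Cl3 measuring 1.79 Å at the start of the path, and the optimised saddle point shows C4-Cl3 of length 2.35 Å in the transition state.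

The guess of 2.35 Å for C4-Cl3 proved right to the printed digit.

On the forming side, the product has an N6-C4 separation of 1.48 Å at the path's product end, and the saddle point has N6-C4 at 1.94 Å at the saddle.

The guess of 1.95 Å for N6-C4 ended up 0.01 Å too long. The potential stands in for ωB97M-V with def2-TZVPD.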